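`CS[CH2:5]/[CH:2]=[CH:8]\[CH:9]=[CH2:6]>>CS/[CH:5]=[CH:2]/[CH:8]=[CH:9]\[CH3:6]`

`CO[CH2:5]/[CH:2]=[CH:8]\[CH:9]=[CH2:6]>>CO/[CH:5]=[CH:2]/[CH:8]=[CH:9]\[CH3:6]`

One class holds both reactions shown: taken from left to right as drawn, either one is a [1,5]-sigmatropic hydrogen shift.

One group is swapped between the two: a methylthio group on C5 in the methylthio member, a methoxy group on C5 in the methoxy member. On the left-hand side of either reaction stands an open chain of five carbons, with a saturated C5 holding H5 and the group, and a methylene end at C6. On the right-hand side stands a chain with a methyl end at C6, and C5 is now a doubly bonded carbon. For both members, H5-C6 forms and H5-C5 breaks. C5-C2 rises to a double bond, and C8-C9 rises to a double bond. C2-C8 drops to a single bond, and C9-C6 drops to a single bond. The group is bonded directly to C5 on both sides, so it stands on an atom whose bonds change: on the left, the carbon holding H5; on the right, one end of a double bond.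

A difference of 1.0 kcal/mol or less is too close to call; above that, the lower reaction energy is the more negative or less positive one; right-hand side less left-hand side, taken between the reactant and the product, each at its lowest located minimum: that is either member's reaction energy; structures are not part of the comparison: reactants and products are the gas-phase ones in both media; the four reaction energies are electronic energies, computed at B3LYP-D3(BJ)/def2-SVP.

The methylthio member's reaction energy in the gas phase amounts to -2.9 kcal/mol, the methoxy member's to -9.4 kcal/mol; the two differ by 6.5 kcal/mol, with the methoxy member the lower.

The methylthio member has a reaction energy of -2.9 kcal/mol in a conductor-like polarizable continuum model of toluene, the methoxy member one of -9.4 kcal/mol, so that the methoxy member lies 6.5 kcal/mol lower.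

The methoxy member's reaction energy less the methylthio member's equals the energy of an exchange on paper, in which the methoxy member's reaction runs forwards and the methylthio member's backwards.

From the gas phase to the conductor-like model of toluene, 0.0 kcal/mol is the shift of the methylthio member's reaction energy and 0.0 kcal/mol that of the methoxy member's: the difference stays at -6.5 kcal/mol, the same to the tenth.

In this class, where 146 pairs of 105 reactions are counted, one reaction energy shifts by 0.2 kcal/mol and a pair's difference by 0.2 kcal/mol (median sizes); in eight pairs out of ten the difference changes by 0.4 kcal/mol at most; for the 81 pairs that can be ranked in the gas phase, the ranking in the conductor-like model of toluene is the same in 71, reversed in none and too close to call in 10; that count includes this pair.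

For one more pair from the class, the difference in the gas phase serves as the estimate in the conductor-like model of toluene, to within 0.4 kcal/mol eight times out of ten; the ranking is kept in 71 of 81 ranked pairs; in this class one reaction energy alone shifts no more than a difference changes: 0.2 kcal/mol against 0.2 kcal/mol in the median; agreement between the two settings is counted; the accuracy of the continuum model is a separate matter.

In this pair the difference is the same to the tenth at both settings, within the rule's 0.4 kcal/mol; in the gas phase as in the conductor-like model of toluene, the lower reaction energy belongs to the methoxy member.

How often such an estimate holds was counted on some computed cases of the class; for further cases it may hold less often.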